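`COc1cs[c:1]([N:6]=[N+:8]=[N-:5])[n:2]1>>COc1cs[c:1]2[n:6][n:8][n:5][n:2]12`

`FC(F)(F)c1cs[c:1]([N:6]=[N+:8]=[N-:5])[n:2]1>>FC(F)(F)c1cs[c:1]2[n:6][n:8][n:5][n:2]12`

The pair shown is made of two reactions of a single class: each time, from left to right as drawn, an azide-tetrazole ring closure.

Both reactions start from the same ring with the same chain on it, and both end in the same fused skeleton. On the left-hand side of the methoxy member and of the trifluoromethyl member stands a thiazole ring with an azide chain on C1, the ring carbon between sulfur and N2. The chain runs N6, N8, N5, with N6 bonded to C1 and N5 as the free end. On the right-hand side of each stands a single fused molecule: two five-membered rings sharing one bond. The atoms of the new ring are C1, N6, N8, N5 and N2, and the shared bond is C1-N2. The one new bond is N2-N5, which closes that ring. No pair of bonded atoms comes apart. As drawn, C1-N6 rises to a double bond, and C1-N2 and N6-N8 each drop to a single bond. The one group that is changed is a methoxy group in the methoxy member and a trifluoromethyl group in the trifluoromethyl member. On both sides of each reaction it sits on the ring carbon bonded to N2, next to an atom whose bonds change.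

Either member's reaction energy is a difference between the reactant and the product, each at its lowest located minimum: right-hand side less left-hand side; which member has the lower, that is the more negative, reaction energy is said only for differences above 1.0 kcal/mol; structures are not part of the comparison: reactants and products are the gas-phase ones in both media; the level B3LYP-D3(BJ)/def2-SVP and electronic energy are common to the four reaction energies.

The reaction energies in the gas phase are 10.0 kcal/mol (the methoxy member) and 10.6 kcal/mol (the trifluoromethyl member); with a difference of 0.6 kcal/mol no lower member is named.

The methoxy member has a reaction energy of 6.1 kcal/mol in a conductor-like polarizable continuum model of toluene, the trifluoromethyl member one of 8.0 kcal/mol; the difference comes to 1.9 kcal/mol, and the lower value belongs to the methoxy member.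

On paper, the trifluoromethyl member's reaction forwards and the methoxy member's backwards add up to an exchange, whose energy is the trifluoromethyl member's reaction energy less the methoxy member's.

The step from the gas phase to the conductor-like model of toluene changes the reaction energy of the methoxy member by -3.9 kcal/mol and that of the trifluoromethyl member by -2.6 kcal/mol; the difference was +0.6 kcal/mol and becomes +1.9 kcal/mol: a change of 1.3 kcal/mol.

From 176 reactions of this class 217 pairs were formed and counted: a reaction energy shifts by 3.1 kcal/mol in the median, a difference by 0.2 kcal/mol (sizes only); eight in ten differences change by 0.4 kcal/mol at most; of 57 pairs with a lower member in the gas phase, that member is still the lower in the conductor-like model of toluene in 47, the other one in none, and the call is too close in 10; this pair is one of the pairs counted for the class.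

If a further pair from the class is to be judged, the difference in the conductor-like model of toluene can be put equal to the one in the gas phase, a rule that is off by 0.4 kcal/mol or less eight times out of ten; of the 57 ranked pairs the ranking survives in 47; for a single reaction energy the median shift is 3.1 kcal/mol: at least twice a difference's 0.2 kcal/mol; what is measured is the change of medium, not the error of the continuum model.

Carried over unchanged, this pair's difference would be off by 1.3 kcal/mol, outside the 0.4 kcal/mol allowed; and a ranking is possible in the conductor-like model of toluene (the methoxy member lower) but not in the gas phase.

How often such an estimate holds was counted on some computed cases of the class; for further cases it may hold less often.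

On the same geometries the more reliable ωB97M-V/def2-TZVP gives gas-phase reaction energies of +3.0 kcal/mol for the methoxy member and +4.3 kcal/mol for the trifluoromethyl member.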